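`CC(C)/[N:3]=[CH:4]/[O:9][C:1](C)=O>>CC(C)[N:3]([C:1](C)=O)[CH:4]=[O:9]`

`COC(=O)c1ccc(/[N:3]=[CH:4]/[O:9][C:1](C)=O)cc1>>COC(=O)c1ccc([N:3]([CH:4]=[O:9])[C:1](C)=O)cc1`

Taken from left to right as drawn, the one reaction is a Mumm rearrangement and so is the other.

Between the isopropyl member and the 4-(methoxycarbonyl)phenyl member there is one change: the group on N3. The isopropyl member has an isopropyl group there, joined through its central carbon. The 4-(methoxycarbonyl)phenyl member has a benzene ring there, joined through a ring carbon, with a methoxycarbonyl group on the ring carbon opposite.

Each left-hand side is a single molecule with an open chain running from N3 through C4 and O9 to C1. N3 is double-bonded to C4, O9 links C4 to C1, and C1 is the carbonyl carbon of an acetyl group. Each right-hand side is again a single molecule, with three groups on N3: the varied group, the acetyl group through C1, and a formyl group in which C4 is double-bonded to O9.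

For both members the bond changes are the same. N3-C1 forms and O9-C1 breaks, while C4-N3 drops to a single bond and C4-O9 rises to a double bond.

N3 is an atom whose bonds change, and the varied group stands on it on both sides of each reaction. In the isopropyl member, the whole group is directly on that atom. In the 4-(methoxycarbonyl)phenyl member, the ring is directly on N3, and the methoxycarbonyl group lies further off, across the ring.

Reactants and products keep their gas-phase structures, and the solvent model is applied to these in a single-point calculation; lower means more negative or less positive, and a lower member is named only where the two differ by more than 1.0 kcal/mol; the four reaction energies are electronic energies, computed at B3LYP-D3(BJ)/def2-SVP; a reaction energy is, for both members, the difference between the reactant and the product, each at its lowest located minimum, left-hand side subtracted from right-hand side.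

For the reaction energy in the gas phase the calculation returns -16.6 kcal/mol for the isopropyl member and -11.5 kcal/mol for the 4-(methoxycarbonyl)phenyl member; the difference comes to 5.1 kcal/mol, and the lower value belongs to the isopropyl member.

The isopropyl member's reaction energy in a conductor-like polarizable continuum model of toluene amounts to -17.0 kcal/mol, the 4-(methoxycarbonyl)phenyl member's to -11.7 kcal/mol: the isopropyl member is lower in reaction energy by 5.3 kcal/mol.

The difference, the 4-(methoxycarbonyl)phenyl member's reaction energy less the isopropyl member's, is what a formal exchange would cost or give: the 4-(methoxycarbonyl)phenyl member's reaction forwards together with the isopropyl member's backwards.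

Between the gas phase and the conductor-like model of toluene the shifts in reaction energy are -0.4 kcal/mol for the isopropyl member, -0.2 kcal/mol for the 4-(methoxycarbonyl)phenyl member; the difference between the two changes by 0.2 kcal/mol, from +5.1 kcal/mol to +5.3 kcal/mol.

For 136 pairs from 109 reactions of the class, one reaction energy shifts by 0.5 kcal/mol and a pair's difference by 0.3 kcal/mol (median sizes); in eight pairs out of ten the difference changes by 0.6 kcal/mol at most; 96 pairs can be ranked in the gas phase, and in the conductor-like model of toluene the ranking is unchanged in 93, reversed in none and lost, as too close, in 3; this pair is part of that count.

For a pair of the class that was not counted, take the difference as it stands in the gas phase and use that value in the conductor-like model of toluene: eight pairs out of ten stay within 0.6 kcal/mol; in 93 of the 96 ranked pairs the lower member stays the same; single reaction energies are shifted more, but less than twice as much: 0.5 kcal/mol against 0.3 kcal/mol in the median; the accuracy of the continuum model is not what these counts test.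

Carried over unchanged, this pair's difference would be off by 0.2 kcal/mol, within the 0.6 kcal/mol allowed; and the isopropyl member keeps the lower reaction energy from the gas phase to the conductor-like model of toluene.

How often such an estimate holds was counted on some computed cases of the class; for further cases it may hold less often.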